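How far along its path does the saddle point of `O=[C:7]=[CH:1]F.FC(F)[CH:8]=[O:4]>>O=[C:7]1[C@H:1](F)[C@H:8](C(F)F)[O:4]1` lie, and where does this step stand among its like?

The bonds to be made are C1-C8 and C7-O4, so two bonds form. C1-C7 drops to a single bond, C8-O4 drops to a single bond, and no bond breaks outright. As drawn, from left to right, this step is a [2+2] cycloaddition of a ketene with a carbonyl compound to a beta-lactone.

The ketene here is fluoroketene, `O=[C:7]=[CH:1]F`. Its carbon C7 stands between C1 and an unlabelled oxygen and carries a double bond to each of them. C1, the other carbon of the ketene, bears one fluorine atom and one hydrogen atom. The carbonyl compound is difluoroacetaldehyde, `FC(F)[CH:8]=[O:4]`. Its carbonyl carbon C8 has a double bond to O4 and bears one hydrogen atom and a difluoromethyl group. The two fluorine atoms of that group stand on the carbon next to C8, and this carbon is itself no reacting atom.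

The new bond C1-C8 joins the fluorine-bearing carbon of the ketene to the carbonyl carbon of the aldehyde. The new bond C7-O4 joins the carbon that keeps the unlabelled oxygen to the oxygen of the aldehyde. Each molecule thus gives one carbon to the carbon-carbon bond, and the carbon-oxygen bond closes the other side.

The product is `O=[C:7]1[C@H:1](F)[C@H:8](C(F)F)[O:4]1`, and its drawn structure holds a four-membered ring of three carbons and one oxygen. Going round that ring, the atoms run C7, C1, C8, O4, and back to C7. In the product, C7 is a lactone carbonyl carbon: it keeps its double bond to the unlabelled oxygen and has single bonds to C1 and O4. C1 now bears its fluorine atom, its hydrogen atom, C7 and C8. C8 bears its hydrogen atom, the difluoromethyl group, C1 and O4. As drawn, C1 and C8 are both stereocentres, and each carries a fluorinated substituent: the fluorine atom itself on C1, the difluoromethyl group on C8.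

A bond's progress is the share made of its change in Wiberg bond order from end to end of the path; the energies, electronic, in the gas phase, at B3LYP-D3(BJ)/def2-SVP, count from the complex of the two partners. The barrier comes to 14.5 kcal/mol, the reaction energy to -41.3 kcal/mol. At the saddle point C1-C8 measures 2.31 Å (bond order 0.24) and C7-O4 measures 1.97 Å (bond order 0.29). 26%: so far, on the mean, the two forming bonds have come at the saddle point; over 342 steps of the class, computed alike, the median is 34%, and the middle eight tenths run from 29% to 41%: this step lies under the lower end of that span. Halved at the median of their reaction energies, -30.7 kcal/mol, these steps show a median of 32% at the saddle points of the more downhill half and of 36% in the other half: 4 points apart, the more downhill half the less far along, but step by step the tie is weak (a correlation of +0.33 between reaction energy and progress; under +0.50): in this class the two halves do not part clearly; this step is of the more downhill half. The 87 classes computed alike, cut in three by their median reaction energies: in the most downhill third (-107.9 kcal/mol to -31.5 kcal/mol) the classes' saddle points lie at a median of 27%, in the middle third at 39%, in the third at the uphill end (-9.5 kcal/mol to +39.7 kcal/mol) at 51%; this step's class, at -30.7 kcal/mol, is of the middle third; for related steps textbooks know this direction, the more downhill the earlier the saddle point, as the Hammond postulate. A next step of this step's class has 7 points to allow for around the class's median: eight of ten or more of its steps keep within that.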